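Faced with `C[CH:5]([NH2:1])[C:2](C)(N)[N:3](N)N>>C[CH:5]([N:3](N)N)[C:2](C)(N)[NH2:1]`, the forecaster thought of two bonds on neighbouring carbons trading places in one motion. As drawn, C5 carries a methyl group, a hydrogen and the amino nitrogen N1. C2 carries a methyl group, a second amino group and N3, which itself bears two amino groups. On the other side of the arrow N1 sits on C2 and N3 sits on C5, so C2-N1 and C5-N3 form while C2-N3 and C5-N1 break.

The forecaster pictured each nitrogen bridging the two carbons through partial bonds. It reasoned that such a shift should be costly, because both groups would have to pass through bridging positions while the carbons flattened. The forecaster expected the nitrogen lone pairs to help a little, and it judged the barrier by the range of a double shift of this kind. The forecaster judged the two ends to be close in energy, so it expected a central transition state. The forecaster expected C2-N1 to come out slightly longer than C5-N1 at that point.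

A sceptic wants each of these checked in turn, and distances are the plainest thing to ask for. What does the new bond to N1 look like once it is finished? The calculation has C2-N1 measuring 1.47 Å at the product end of the path. And how far across must N1 still reach at the top of the pass? The optimised structure has C2-N1 measuring 2.06 Å at the transition state, and the forecast of 2.10 Å for C2-N1 is 0.04 Å longer than the calculated value and counts as a hit.

Next comes the bond that N1 is leaving, which begins with C5-N1 measuring 1.46 Å at the reactant end of the path. The computed stretch brings C5-N1 measuring 1.83 Å at the transition state, and the forecast of 2.00 Å for C5-N1 is 0.17 Å longer than the calculated value.

The other nitrogen needs the same scrutiny. For the bond that N3 leaves, the structures give C2-N3 measuring 1.49 Å at the reactant end of the path and C2-N3 measuring 2.55 Å at the transition state. For the bond that N3 makes, they give C5-N3 measuring 2.26 Å and C5-N3 measuring 1.48 Å at the product end of the path.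

Distances alone leave open how much bonding is present, so bond orders are needed. Charges are IAO charges and bond orders are Wiberg bond orders in the IAO basis, at B3LYP-D3(BJ)/def2-SVP. How far has each link travelled? C2-N3 has made 98% of its change in bond order at the transition state, and C5-N1 has made 52% of its change in bond order. On the side of the new links, C2-N1 has made 34% of its change in bond order, and C5-N3 has made 27% of its change in bond order. Over all four, on average the four forming and breaking bonds stand at 53% of their change in bond order, and the blind forecast that the transition state would be central holds: this is a central transition state.

Does charge move on the migrating nitrogen? N3 carries -0.12 e on N3 at the reactant end of the path and -0.43 e on N3 at the transition state.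

What motion carries the molecule over the pass? The calculation locates a single imaginary frequency of 700i cm-1. In that motion, C5-N1 makes up 45% of the stretching of the four forming and breaking bonds in the imaginary mode, and C5-N3 makes up 43% of the stretching of the four forming and breaking bonds in the imaginary mode. The remaining shares are small in number: C2-N1 makes up 10% of the stretching of the four forming and breaking bonds in the imaginary mode, and C2-N3 makes up 2% of the stretching of the four forming and breaking bonds in the imaginary mode. Is anything formed on the way across? The path runs in one stage.

That leaves the question of cost, and energies need a stated convention. Unless something else is named, an energy here is an electronic energy at ωB97M-V/def2-TZVP on geometries from B3LYP-D3(BJ)/def2-SVP in the gas phase, and a barrier is counted from the minimum at the reactant end of the path. What separates the two ends? The balance of the step is a reaction energy in electronic energy between the minima at the two ends of the path at ωB97M-V/def2-TZVP//B3LYP-D3(BJ)/def2-SVP in the gas phase that comes to 0.2 kcal/mol. And how high is the climb? For this exchange the computed answer is a barrier in electronic energy above the minimum at the reactant end of the path at ωB97M-V/def2-TZVP//B3LYP-D3(BJ)/def2-SVP in the gas phase that comes to 92.1 kcal/mol. The blind forecast of 55.0 kcal/mol for the barrier in electronic energy above the minimum at the reactant end of the path at ωB97M-V/def2-TZVP//B3LYP-D3(BJ)/def2-SVP in the gas phase lies 37.1 kcal/mol under the calculated value.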